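How high is the barrier of the step `c1(cc(O[CH2:5][C@H]2N(C)CCC2)cnc1)CC.c12c(cccc2)C([N:8]([O:3])C1=O)=O>>c1ncc(cc1O[CH:5][C@H]1N(C)CCC1)CC.c1c2c(C([N:8](C2=O)[OH:3])=O)ccc1`?

As drawn, the step is a hydrogen atom transfer to the phthalimide N-oxyl radical.

Which bonds have to change? C5-H5 breaks and H5-O3 forms. Both involve the one hydrogen H5, which ends up on O3 of the phthalimide oxyl.

What stands around the reacting atoms? In the substrate, C5 carries two hydrogens, the ether oxygen and a ring carbon. The ether oxygen links it to the ring with the ethyl group, and the ring carbon belongs to the ring with the methyl-bearing nitrogen. In the phthalimide oxyl, O3 is bonded to N8 alone and bears the unpaired electron as drawn, and N8 is bonded to two carbonyl carbons. In the product `c1c(cncc1O[CH:5][C@H]1N(C)CCC1)CC`, C5 keeps one hydrogen and bears the unpaired electron as drawn.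

How far have the two bonds changed at the transition state? The substrate has a C5-H5 length of 1.09 Å at the start of the path. The saddle point shows lengths of 1.21 Å for H5-O3 and 1.35 Å for C5-H5. The product `c1cc2c(cc1)C([N:8](C2=O)[OH:3])=O` has H5-O3 measuring 1.02 Å at the product end of the path.

What about the bond next to the new one, N8-O3, drawn single on both sides? The phthalimide oxyl carries N8-O3 at 1.25 Å at the path's start. The calculation then has N8-O3 of length 1.33 Å in the transition structure and N8-O3 at 1.36 Å at the end of the path.

Now the energies: gas-phase electronic energy is meant, measured from the partners' complex. Structures and energies were taken from OrbMol v2 (a neural network potential). The potential approximates ωB97M-V with def2-TZVPD. A small network taught on similar steps at the potential's target DFT level corrected the electronic energies.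

So what does it cost to bring H5 between C5 and O3? This step has a 25.1 kcal/mol barrier. The barrier counts from one arrangement and conformer of the partners, and a lower one may exist.

And where do the products lie? For the whole step the computation finds a 10.5 kcal/mol reaction energy, from start to end of the path, where the products stay together as one complex. Zero-point energy is left out of the electronic energies, while a hydrogen moves in this step. Not drawn is a hydrogen bond at the end, from the former H5 to a nitrogen (two bonds from C5).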